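Student: When someone quotes "the barrier" of this cycloaddition, which number do they mean?

Tutor: Start with the structures as drawn. In the diene `CO[C:7]1=[CH:9][CH:6]=[CH:5]C1` a methoxy group sits on C7, and C7, C9, C6 and C5 all belong to a five-membered ring. In `N#C/[CH:2]=[CH:3]/Cl` a cyano group sits on C2 and a chlorine on C3. C7-C2 forms and C5-C3 forms in the same step, giving `CO[C@]12C=C[C@H](C1)[C@@H](Cl)[C@@H]2C#N`. At the saddle point the reacting atoms make a ring of six atoms, in the exo shape.

The forecaster reasoned that the methoxy group pushes electrons into the diene and that the cyano group pulls them out of the alkene. It reasoned that this pairing should bring the climb down. The forecaster thought that a diene locked in its ring would need little organising. The chlorine was expected to slow the step slightly. For the reaction energy, the forecaster argued that two new sigma bonds in place of two pi bonds should release much energy.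

Now a convention is needed: energies are given in electronic energy at ωB97M-V/def2-TZVP//B3LYP-D3(BJ)/def2-SVP in the gas phase, unless something else is named, and a barrier is counted from the separated molecules. For this saddle point the calculation finds a barrier in electronic energy above the separated molecules at ωB97M-V/def2-TZVP//B3LYP-D3(BJ)/def2-SVP in the gas phase that comes to 13.1 kcal/mol. On the height of the climb, the blind forecast of 16.0 kcal/mol for the barrier in electronic energy above the separated molecules at ωB97M-V/def2-TZVP//B3LYP-D3(BJ)/def2-SVP in the gas phase was 2.9 kcal/mol too high. The product side lies at a reaction energy of -29.1 kcal/mol in electronic energy between the separate, relaxed molecules of the two sides at ωB97M-V/def2-TZVP//B3LYP-D3(BJ)/def2-SVP in the gas phase. The blind forecast of -29.0 kcal/mol for the reaction energy in electronic energy between the separate, relaxed molecules of the two sides at ωB97M-V/def2-TZVP//B3LYP-D3(BJ)/def2-SVP in the gas phase was 0.1 kcal/mol too high, which counts as a hit.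

Next, change the kind of energy and keep everything else. With the vibrations at rest included, going from electronic energy to electronic energy with zero-point energy at B3LYP-D3(BJ)/def2-SVP in the gas phase raises the barrier, counted from the separated molecules, by 1.5 kcal/mol. One step further, going from electronic energy to enthalpy at B3LYP-D3(BJ)/def2-SVP in the gas phase moves the barrier, counted from the separated molecules, by 0.9 kcal/mol, which counts as about the same. The free energy is a different matter, and the same saddle point then has a barrier in free energy (harmonic, 1 atm) above the separated molecules at ωB97M-V/def2-TZVP//B3LYP-D3(BJ)/def2-SVP in the gas phase that comes to 27.5 kcal/mol. Treating the low modes after Grimme leads to a barrier in free energy (low modes after Grimme, 1 atm) above the separated molecules at ωB97M-V/def2-TZVP//B3LYP-D3(BJ)/def2-SVP in the gas phase that comes to 28.1 kcal/mol. The standard state of a free energy for dissolved species is a fixed concentration of each species rather than a fixed gas pressure. In that standard state one obtains a barrier in free energy (harmonic, 1 M) above the separated molecules at ωB97M-V/def2-TZVP//B3LYP-D3(BJ)/def2-SVP in the gas phase that comes to 25.6 kcal/mol.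

Last comes the starting point of the count. The two partners can form a complex, and from there the computed value is a barrier in electronic energy above the complex of the two partners at ωB97M-V/def2-TZVP//B3LYP-D3(BJ)/def2-SVP in the gas phase that comes to 18.1 kcal/mol. At the level of the geometries, counted from the complex of the two partners the barrier in electronic energy at B3LYP-D3(BJ)/def2-SVP in the gas phase is 7.3 kcal/mol higher than counted from the separated molecules. One caution: in a basis of this size each partner borrows the other's basis functions once the two are close, which lowers the complex and the transition state by a few kcal/mol against the separated molecules (basis-set superposition).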